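On seeing the two structures, the forecaster thought of a small three-atom unit adding across an alkene to close a ring. The starting materials are `[CH:6]#[N+:2][O-:4]` and `[CH2:9]=[CH:7]C(=O)OCC#N`, and the product is `N#CCOC(=O)[C@H:7]1[CH2:9][CH:6]=[N:2][O:4]1`. As drawn, the new ring has five members and carries the ester group on C7, next to the ring oxygen. Two new bonds are needed. C6-C9 forms between the carbon end of the three-atom unit and the methylene end of the alkene. O4-C7 forms between the oxygen end and the alkene carbon that bears the ester group. To fix the names, partner A is `[CH:6]#[N+:2][O-:4]`, which bears N2, O4 and C6, and partner B is `[CH2:9]=[CH:7]C(=O)OCC#N`, which bears C7 and C9.

The forecaster reasoned that both bonds would close in a single event but unevenly. It reasoned that the carbon end of the three-atom unit would reach for the conjugated alkene more readily than the oxygen end. It also thought that C7 would be the less welcoming of the two alkene carbons. The carbon-carbon contact was therefore expected to be the tighter one at the top of the hill, and the carbon-oxygen contact was expected to be clearly looser. On the energy, the forecaster argued that the ester group should help the alkene along somewhat. It judged the parent three-atom unit to be a reactive one, so the climb from the free molecules should be an easy one. The forecaster assumed that much energy would be released and that the new bonds would still be stretched at the top. The saddle point should then lie close to the starting side of the path.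

Now to the optimised saddle point, where the reacting atoms form a ring of five atoms and the acrylate part is s-cis. For the carbon-carbon contact the structure has C6-C9 at 2.14 Å at the transition state, against C6-C9 at 1.51 Å at the product end of the path. The blind forecast of 2.20 Å for C6-C9 at the transition state was 0.06 Å too long, which counts as a hit. The carbon-oxygen contact comes out with O4-C7 at 2.45 Å, and the finished ring has O4-C7 at 1.46 Å at the product end of the path. On that distance, the blind forecast of 2.50 Å for O4-C7 at the transition state was 0.05 Å too long, which counts as a hit.

Distances are one way to look at a bond in the making, and bond orders are another. A word on conventions is due here: the bond orders are of Wiberg's kind, in the IAO basis and the charges are IAO charges, at B3LYP-D3(BJ)/def2-SVP. By that count, C6-C9 has covered 33% of the way to its product bond order at the transition state, and O4-C7 has covered 19% of the way to its product bond order. The alkene bond itself shows a C9-C7 bond order of 1.61. Over both new bonds, on average the two forming bonds stand at 26% of their change in bond order. Where the saddle point lies on the path: the blind forecast that the transition state would be early holds: the saddle point is early.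

What remains is the height of the hill, and that needs a convention as well: energies are given in electronic energy at M06-2X/def2-TZVP//B3LYP-D3(BJ)/def2-SVP in the gas phase, unless something else is named, and a barrier is counted from the separated molecules. The geometry method on its own yields a barrier in electronic energy above the separated molecules at B3LYP-D3(BJ)/def2-SVP in the gas phase that comes to 6.0 kcal/mol. That figure can be taken apart into the cost of bending each molecule and what they get back from each other: the 15.3 kcal/mol of electronic energy to distort partner A, the 3.7 kcal/mol of electronic energy to distort partner B and the electronic interaction energy of -13.0 kcal/mol between them add up to the barrier of 6.0 kcal/mol in electronic energy above the separated molecules at B3LYP-D3(BJ)/def2-SVP in the gas phase. The ring closure as a whole comes with a -43.1 kcal/mol reaction energy in electronic energy between the separate, relaxed molecules of the two sides at M06-2X/def2-TZVP//B3LYP-D3(BJ)/def2-SVP in the gas phase. With the energies refined on the same geometry, the calculation arrives at a barrier in electronic energy above the separated molecules at M06-2X/def2-TZVP//B3LYP-D3(BJ)/def2-SVP in the gas phase that comes to 12.7 kcal/mol. As to the height, the blind forecast of 11.0 kcal/mol for the barrier in electronic energy above the separated molecules at M06-2X/def2-TZVP//B3LYP-D3(BJ)/def2-SVP in the gas phase was 1.7 kcal/mol too low, which counts as a hit.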